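Start with what the forecaster had in hand: the drawn structures, the bonds that change, and the question. It had no geometry and no energy from any calculation. What do the drawings show you? Partner A is `[H]/N=[C:6](/C)[NH2:7]`, which bears C6 and N7, and partner B is `N/[CH:2]=[CH:1]/O`, which bears C1 and C2. The whole step is `[H]/N=[C:6](/C)[NH2:7].N/[CH:2]=[CH:1]/O>>[H]/N=[C:6](/C)[CH:1](O)[CH:2](N)[NH2:7]`. In partner A, C6 carries a methyl group, an imine nitrogen and the amino nitrogen N7. In partner B, C1 carries the hydroxyl group and C2 an amino group. C6-C1 forms, N7-C2 forms, and C6-N7 breaks. C1-C2 is drawn double on the left and single on the right. The four labelled atoms must close a ring at the saddle point.

How did the reasoning go from there? The forecaster pictured a four-centre addition of a single bond across a double bond. It reasoned that such a small cyclic arrangement should demand a very high barrier. The forecaster argued that the amidine carbon-nitrogen bond would have some double-bond character, so that its rupture should be costly. The forecaster thought that C1 would act as the nucleophilic end and C6 as the electrophilic one, and that this pairing should soften the barrier somewhat. It also expected the product to lie above the reactants, so that the transition state should be late. In a late structure both new bonds should already be fairly short, and the carbon-carbon bond was expected to be somewhat shorter than the carbon-nitrogen one.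

Now to the geometry. Where does the carbon-carbon contact stand at the saddle point? The optimised structure has C6-C1 at 1.59 Å at the transition state, and the forecast of 2.05 Å for C6-C1 came out 0.46 Å too long. For scale, the path ends with C6-C1 at 1.53 Å at the product end of the path. And the nitrogen that migrates? You find N7-C2 at 2.10 Å at the transition state. The forecast of 2.10 Å for N7-C2 came out exactly right, which counts as a hit. The bond that has to go starts out as C6-N7 at 1.37 Å at the reactant end of the path and appears as C6-N7 at 1.59 Å at the transition state.

What moves in the imaginary mode? The saddle point carries a single imaginary frequency of 432i cm-1, and N7-C2 makes up 75% of the stretching of the three forming and breaking bonds in the imaginary mode.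

Next the height. A word on conventions: energies are given in electronic energy at M06-2X/def2-TZVP//B3LYP-D3(BJ)/def2-SVP in the gas phase, unless something else is named, and a barrier is counted from the separated molecules. On the geometry level alone the climb comes out as a 49.6 kcal/mol barrier in electronic energy above the separated molecules at B3LYP-D3(BJ)/def2-SVP in the gas phase. With the refined energies you get a 53.5 kcal/mol barrier in electronic energy above the separated molecules at M06-2X/def2-TZVP//B3LYP-D3(BJ)/def2-SVP in the gas phase. As to this height, the blind forecast of 58.0 kcal/mol for the barrier in electronic energy above the separated molecules at M06-2X/def2-TZVP//B3LYP-D3(BJ)/def2-SVP in the gas phase came out 4.5 kcal/mol too high.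

How far have the bonds come at that point? You need one definition here: bond orders are Wiberg bond orders in the IAO basis and charges are IAO charges, at B3LYP-D3(BJ)/def2-SVP. Bond by bond, C6-C1 stands at 87% of its change in bond order at the transition state, while N7-C2 stands at 39% of its change in bond order. For the breaking bond, C6-N7 stands at 38% of its change in bond order. On average the three forming and breaking bonds stand at 55% of their change in bond order. On the position along the path, the blind forecast that the transition state would be late does not hold: this is a central transition state.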